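What barrier and what transition state belong to the step `C/[N:4]=[CH:2]\C.[H]/N=[C:6](/C)[NH2:7]>>[H]/N=[C:6](/C)[N:4](C)[CH:2](C)[NH2:7]`?

Seeing these structures, the forecaster pictured an exchange in which the amino nitrogen N7 would migrate from C6 to C2 while N4 would take its place on C6. The forecaster reasoned that C6-N7 would carry partial double-bond character through conjugation with the other nitrogen on C6. The forecaster judged that breaking such a bond would be costly. It also expected the closed arrangement of four atoms to add to that cost. It thought that the mutual push of the two nitrogen lone pairs would give back some of the expense. The forecaster concluded that the barrier would be governed by this balance. For the saddle point, it expected the attack of N7 on C2 to be the leading motion, with C2-N7 still long. The forecaster assumed that the conjugation would resist the loss of C6-N7 until N4-C6 had developed. C6-N7 should then be stretched beyond its starting value yet remain unsevered. With the forming and breaking bonds expected to progress evenly, the transition state should sit in the middle of the path.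

Now the answer. Partner A is `C/[CH:2]=[N:4]\C`, which bears C2 and N4, and partner B is `[H]/N=[C:6](/C)[NH2:7]`, which bears C6 and N7. In the drawing, C2 and N4 share a double bond, and N4 and C2 each carry a methyl group. C6 carries a methyl group, the imine nitrogen and the amino nitrogen N7. Two bonds form, C2-N7 and N4-C6, and C6-N7 breaks. C2-N4 drops to a single bond. The path runs in one stage, and the saddle point has a single imaginary frequency of 452i cm-1.

Take the new bond at C2 to begin with. The path ends with C2-N7 measuring 1.47 Å at the product end of the path, and the optimised saddle point has C2-N7 measuring 1.63 Å at the transition state. The forecast of 1.90 Å for C2-N7 was 0.27 Å too long.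

The bond that breaks comes next. The path opens with C6-N7 measuring 1.38 Å at the reactant end of the path, and the saddle point has C6-N7 measuring 1.59 Å at the transition state. The forecast of 1.75 Å for C6-N7 was 0.16 Å too long.

The remaining new bond closes the ring of four atoms, and the calculation has N4-C6 measuring 2.03 Å, then N4-C6 measuring 1.40 Å at the product end of the path.

Lengths give way to bond orders. By bond order is meant the Wiberg bond order in the IAO basis, by charge the IAO charge, at B3LYP-D3(BJ)/def2-SVP. In these terms the saddle point has a C2-N7 bond order of 0.73 at the transition state, an N4-C6 bond order of 0.36 and a C6-N7 bond order of 0.77. The bond between the two atoms of partner A shows a C2-N4 bond order of 1.18. Expressed as progress, C2-N7 stands at 73% of its change in bond order, N4-C6 stands at 32% of its change in bond order and C6-N7 stands at 33% of its change in bond order. These bonds thus progress less evenly than the forecaster expected. On average the three forming and breaking bonds stand at 46% of their change in bond order. The blind forecast that the transition state would be central holds: this is a central transition state.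

Bond by bond, C2-N7 is further along than N4-C6 at the transition state, and at the transition state, C6-N7 is less advanced than C2-N7. Along the path C2-N7 changes before C6-N7, while along the path N4-C6 and C6-N7 change together.

The energies remain. What follows is electronic energy at ωB97M-V/def2-TZVP on geometries from B3LYP-D3(BJ)/def2-SVP in the gas phase wherever nothing else is named, with each barrier counted from the complex of the two partners. Among the frontier orbitals of the two partners, the gap from the HOMO of partner A to the LUMO of partner B at B3LYP-D3(BJ)/def2-SVP, 7.4 eV, is larger than the gap from the HOMO of partner B to the LUMO of partner A at B3LYP-D3(BJ)/def2-SVP, 6.6 eV.

Reaching the saddle point means deforming both molecules, and the electronic distortion energy of partner A at B3LYP-D3(BJ)/def2-SVP in the gas phase, 19.9 kcal/mol, is smaller than that of partner B, 25.7 kcal/mol. The full balance of that deformation reads as follows in terms of the molecules apart: the 19.9 kcal/mol of electronic energy to distort partner A, the 25.7 kcal/mol of electronic energy to distort partner B and the electronic interaction energy of 2.6 kcal/mol between them add up to the barrier of 48.2 kcal/mol in electronic energy above the separated molecules at B3LYP-D3(BJ)/def2-SVP in the gas phase.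

Across the whole step, the calculation arrives at a reaction energy of -9.7 kcal/mol in electronic energy between the minima at the two ends of the path at ωB97M-V/def2-TZVP//B3LYP-D3(BJ)/def2-SVP in the gas phase.

The climb itself stands as a barrier in electronic energy above the complex of the two partners at ωB97M-V/def2-TZVP//B3LYP-D3(BJ)/def2-SVP in the gas phase that comes to 55.3 kcal/mol. The blind forecast of 38.0 kcal/mol for the barrier in electronic energy above the complex of the two partners at ωB97M-V/def2-TZVP//B3LYP-D3(BJ)/def2-SVP in the gas phase was 17.3 kcal/mol too low.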